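Look at the two molecules as drawn. The azide `CC[N:5]=[N+:3]=[N-:6]` comes first. Its N5 carries an ethyl group, N3 stands in the middle, and N6 at the far end carries no group. Then take the alkyne `c1cc([C:1]#[CH:8])co1`. Its C1 carries a furan ring, and C8 at the other end of the triple bond carries a hydrogen. Each molecule has one substituted end and one bare end, so you can bring them together in two ways.

What does the fork look like? Here is one branch of it: `CC[N:5]=[N+:3]=[N-:6].c1cc([C:1]#[CH:8])co1>>CC[n:5]1[n:3][n:6][cH:8][c:1]1-c1ccoc1`. Two bonds form in either case, and a ring closes. On the substituted carbon at substituted nitrogen path, N5-C1 forms and N6-C8 forms, and you reach `CC[n:5]1[n:3][n:6][cH:8][c:1]1-c1ccoc1`. On the substituted carbon at terminal nitrogen path, N5-C8 forms and N6-C1 forms, and you reach `CCn1cc(-c2ccoc2)nn1`. Both products hold a ring of five atoms.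

What would you say from the structures alone? The forecaster reasoned that the ethyl group would make N5 the nucleophilic end of the azide and N6 the electrophilic end. It reasoned that the furan ring would concentrate both frontier coefficients on C8. It argued that the pairing of N6 with C8 would favour the substituted carbon at substituted nitrogen path. It argued that the pairing of N5 with C8 would favour the other path. The forecaster expected that these two frontier terms would nearly cancel. It judged that the distortion of the fragments would differ very little between the two approaches. The forecaster expected that the two barriers would come out about the same.

Unless something else is named, an energy here is an electronic energy at ωB97M-V/def2-TZVP on geometries from B3LYP-D3(BJ)/def2-SVP in the gas phase and a barrier is counted from the separated molecules. The blind forecast that the two barriers would come out about the same holds: the barrier in electronic energy above the separated molecules at ωB97M-V/def2-TZVP//B3LYP-D3(BJ)/def2-SVP in the gas phase on the substituted carbon at substituted nitrogen path, 19.1 kcal/mol, and that on the substituted carbon at terminal nitrogen path, 19.7 kcal/mol, are about the same.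

What do the two saddle points look like? At each of them, the reacting atoms form a ring of five atoms. Start with N5-C1 and N6-C8: the optimised structure has lengths of 2.23 Å for N5-C1 and 2.13 Å for N6-C8 at the transition state of the substituted carbon at substituted nitrogen path. How far have these two bonds come? The bond orders are of Wiberg's kind, in the IAO basis, at B3LYP-D3(BJ)/def2-SVP. In the calculation, N5-C1 has covered 21% of the way to its product bond order at the transition state of the substituted carbon at substituted nitrogen path, and N6-C8 has covered 23% of the way to its product bond order.

Now take the rival path, with N5-C8 and N6-C1: its optimised structure has lengths of 2.14 Å for N5-C8 and 2.27 Å for N6-C1 at the transition state of the substituted carbon at terminal nitrogen path. Here, N5-C8 has covered 23% of the way to its product bond order, and N6-C1 has covered 20% of the way to its product bond order.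

What do the two barriers come to, set side by side? The barrier in electronic energy above the separated molecules at ωB97M-V/def2-TZVP//B3LYP-D3(BJ)/def2-SVP in the gas phase of the substituted carbon at terminal nitrogen path and that of the substituted carbon at substituted nitrogen path lie 0.6 kcal/mol apart, which counts as about the same. The substituted carbon at substituted nitrogen path and the substituted carbon at terminal nitrogen path lie too close to name a winner.

What sets the two saddle points apart? Compare the two new bonds within each one. N5-C1 at the transition state of the substituted carbon at substituted nitrogen path, 2.23 Å, is longer than N6-C8, 2.13 Å, and N6-C1 at the transition state of the substituted carbon at terminal nitrogen path, 2.27 Å, is longer than N5-C8, 2.14 Å. And by progress? N6-C8 and N5-C1 are about equally far along at the transition state of the substituted carbon at substituted nitrogen path, and at the transition state of the substituted carbon at terminal nitrogen path, N5-C8 and N6-C1 are about equally far along. Where do they stand on the way from the molecules you started with to the products? The transition state is early in both paths.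

Now go to the far end of each path, the two products. The reaction energy in electronic energy between the separate, relaxed molecules of the two sides at ωB97M-V/def2-TZVP//B3LYP-D3(BJ)/def2-SVP in the gas phase on the substituted carbon at substituted nitrogen path, -74.5 kcal/mol, and that on the substituted carbon at terminal nitrogen path, -75.5 kcal/mol, are about the same. Return to the two transition states for a second pair of barriers: the barrier in electronic energy above the separated molecules at B3LYP-D3(BJ)/def2-SVP in the gas phase on the substituted carbon at substituted nitrogen path, 13.6 kcal/mol, and that on the substituted carbon at terminal nitrogen path, 14.2 kcal/mol, are about the same.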